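Which bonds have to be made and broken when `COC[CH2:7][OH:1].Fc1cccc([N:6]=[CH2:8])c1>>COC[CH:7]=[O:1].Fc1cccc([NH:6][CH3:8])c1` is read from left to right?

H7-C8 and H1-N6 have to be made, and H7-C7 and O1-H1 have to be broken. The step drawn here, read from left to right, is an uncatalysed transfer of two hydrogens from an alcohol to an imine. The alcohol is `COC[CH2:7][OH:1]`. Its hydroxyl oxygen O1 carries H1 and is joined to C7, and C7 bears H7, one further hydrogen and a methoxymethyl group. The imine is `[CH2:8]=[N:6]c1cccc(F)c1`. In it, N6 is double-bonded to C8, a methylene end with two hydrogens, and N6 also bears a benzene ring with a fluorine meta to the nitrogen. H1 passes from oxygen to nitrogen, and H7 passes from carbon to carbon. C7-O1 rises to a double bond, and C8-N6 drops to a single bond. What is new on the right is the aldehyde `COC[CH:7]=[O:1]`, with one hydrogen left on C7, and the secondary amine `[CH3:8][NH:6]c1cccc(F)c1`, whose N6 now bears the former H1 and whose C8 is a methyl carbon holding the former H7.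

Measured from the separated molecules, the two barriers share one level, B3LYP-D3(BJ)/def2-SVP in the gas phase, which also gave geometries and harmonic frequencies; in this class two molecules meet at the saddle point. The zero-point energy is the vibrational energy left at absolute zero; the saddle point's share less the starting point's is added to the electronic barrier. On this step a correction of -2.5 kcal/mol links the electronic barrier, 17.0 kcal/mol, to the barrier with zero-point energy, 14.5 kcal/mol. 188 steps of the class are counted: their median correction is -1.7 kcal/mol, and four of five run from -2.2 kcal/mol to -1.0 kcal/mol; this step's correction lies under that range. On a further step of the class take 1.7 kcal/mol off the electronic barrier and keep a margin of 0.7 kcal/mol: that held in at least four of five counted steps. Checked on this step itself: 15.3 kcal/mol from the rule, 14.5 kcal/mol from the calculation, a distance of 0.8 kcal/mol, outside the margin. This step's electronic barrier is better taken from ωB97M-V/def2-TZVP, which on the same geometries gives 28.6 kcal/mol.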